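`c1ccc([C:6]#[N+:5][S-:9])cc1.COC[C:1]#[CH:8]>>COC[c:1]1[s:9][n:5][c:6](-c2ccccc2)[cH:8]1`

`c1ccc([C:6]#[N+:5][S-:9])cc1.CCO[C:1]#[CH:8]>>CCO[c:1]1[s:9][n:5][c:6](-c2ccccc2)[cH:8]1`

Taken from left to right as drawn, each of the two reactions is a 1,3-dipolar cycloaddition of a nitrile sulfide to an alkyne.

The single change between the two reactions is the group on C1: a methoxymethyl group in the methoxymethyl member, an ethoxy group in the ethoxy member. On the left-hand side of each reaction stand two separate molecules. One is the same in both members: a nitrile sulfide in which C6 carries a phenyl ring and is triple-bonded to N5, while N5, with a formal positive charge, is bonded to S9, with a formal negative charge. The other is a terminal alkyne with a triple bond between C1 and C8, and C8 bears a hydrogen. On the right-hand side of each reaction stands one molecule, which contains a five-membered ring and has no formal charges. That ring runs through C1, S9, N5, C6 and C8. Two bonds form, C6-C8 and S9-C1. The triple bonds C6-N5 and C8-C1 are gone, and each of these atom pairs remains bonded within the ring. The changed group sits directly on C1, an atom whose bonds change, on both sides. In the ethoxy member C1 carries the oxygen of the group; in the methoxymethyl member C1 carries the methylene carbon, and the oxygen is attached to that carbon.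

The reaction energies compared are electronic ones, for the gas phase; a difference of 1.0 kcal/mol or less is too close to call; above that, the lower reaction energy is the more negative or less positive one; one definition serves both members: right-hand side less left-hand side, taken between the separate, relaxed molecules of the two sides; at neither level is a structure relaxed again: reactants and products stand as optimised at B3LYP-D3(BJ)/def2-SVP. At B3LYP-D3(BJ)/def2-SVP the reaction energy of the methoxymethyl member is -81.8 kcal/mol and that of the ethoxy member -85.9 kcal/mol, so that the ethoxy member lies 4.1 kcal/mol lower. The reaction energies at ωB97M-V/def2-TZVP are -87.4 kcal/mol (the methoxymethyl member) and -92.5 kcal/mol (the ethoxy member); the ethoxy member's reaction energy is the lower of the two, by 5.1 kcal/mol. The difference, the ethoxy member's reaction energy less the methoxymethyl member's, is itself a reaction energy: that of a formal exchange, the ethoxy member's reaction run forwards and the methoxymethyl member's run backwards. Putting ωB97M-V/def2-TZVP in place of B3LYP-D3(BJ)/def2-SVP shifts the methoxymethyl member's reaction energy by -5.6 kcal/mol and the ethoxy member's by -6.6 kcal/mol; with its sign, the difference is -4.1 kcal/mol before and -5.1 kcal/mol after the change, 1.0 kcal/mol apart. Within the class (434 counted pairs from 325 reactions), a reaction energy shifts by 6.5 kcal/mol in the median, a difference by 0.5 kcal/mol (sizes only); eight in ten differences change by 1.1 kcal/mol at most; a lower member can be named at B3LYP-D3(BJ)/def2-SVP in 229 pairs: at ωB97M-V/def2-TZVP the same member is lower in 199, the other in 6, and the call is too close in 24; this pair was itself counted for the class. Looking ahead to the next pair of this class, the difference at B3LYP-D3(BJ)/def2-SVP is kept as the estimate at ωB97M-V/def2-TZVP, with 1.1 kcal/mol either way covering eight cases out of ten; of the 229 ranked pairs the ranking survives in 199; one reaction energy alone shifts by 6.5 kcal/mol in the median, at least double the 0.5 kcal/mol of a difference; what is measured is the change of level, not the error of either level. For this pair the rule is off by 1.0 kcal/mol, a miss within the 1.1 kcal/mol that covers eight pairs in ten; at B3LYP-D3(BJ)/def2-SVP as at ωB97M-V/def2-TZVP, the lower reaction energy belongs to the ethoxy member.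

How often such an estimate holds was counted on some computed cases of the class; for further cases it may hold less often.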